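The question: how high is the barrier of this step, how long are the two forming bonds at the transition state, and where on the path does that transition state lie?

The forecaster saw the structures and the bonds that change, along with the level and the medium, and it saw no number of the calculation. The reaction as drawn is `CC/[CH:6]=[CH:4]/COC/[CH:5]=[CH:2]/[CH:1]=[CH2:9]>>CC[C@H:6]1[CH2:9][CH:1]=[CH:2][C@@H:5]2COC[C@@H:4]21`. As drawn, from left to right, this step is an intramolecular Diels-Alder reaction.

In the reactant, C9-C1 and C2-C5 are double bonds, joined through C1-C2. A chain of methylene, oxygen and methylene links C5 to C4. C4 is double-bonded to C6, and C6 carries an ethyl group. The two bonds that form are C9-C6 and C5-C4. C1-C2 rises to a double bond. C9-C1, C2-C5 and C6-C4 each drop to a single bond. The product has a six-membered carbon ring fused to a five-membered ring that holds the oxygen.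

The forecaster reasoned that neither reacting unit carried an activating group. It expected the tether to lower the barrier somewhat. It reasoned that folding so short a chain would raise the barrier again. It concluded that the barrier should be that of an unactivated thermal reaction of this kind.

The forecaster thought that the chain forced C5 and C4 into proximity, so C5-C4 should be the shorter forming bond. The ethyl group on C6 was expected to disfavor early bonding at that carbon, so C9-C6 should be noticeably longer. The forecaster expected a central transition state, roughly midway along the path.

Now the energies. The setting, unless another is named: electronic energy, ωB97M-V/def2-TZVP//B3LYP-D3(BJ)/def2-SVP, the gas phase, with a barrier measured from the reactant at its lowest located minimum. The climb to the transition state comes out as a 27.7 kcal/mol barrier at ωB97M-V/def2-TZVP//B3LYP-D3(BJ)/def2-SVP in the gas phase, in electronic energy, above the reactant at its lowest located minimum. The blind forecast of 26.0 kcal/mol for the barrier in electronic energy above the reactant at its lowest located minimum at ωB97M-V/def2-TZVP//B3LYP-D3(BJ)/def2-SVP in the gas phase lies 1.7 kcal/mol under the calculated value and counts as a hit. For the step from end to end, the calculation has a -38.2 kcal/mol reaction energy at ωB97M-V/def2-TZVP//B3LYP-D3(BJ)/def2-SVP in the gas phase, in electronic energy, between the reactant and the product, each at its lowest located minimum.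

Next comes the geometry. The saddle point of this step is cis: the two rings meet at a reacting carbon-carbon bond, and the two atoms on its carbons that lie in neither ring are on the same side of that bond. The optimised structure has a C9-C6 distance of 2.25 Å at the transition state. The forecast of 2.40 Å for C9-C6 is 0.15 Å longer than the calculated value and counts as a hit. The other forming bond stands at a C5-C4 distance of 2.27 Å. The forecast of 2.15 Å for C5-C4 is 0.12 Å shorter than the calculated value and counts as a hit. For scale, the finished bonds have a C9-C6 distance of 1.54 Å at the product end of the path and a C5-C4 distance of 1.56 Å.

What remains is the position of the transition state on the path. The bond orders are of Wiberg's kind, in the IAO basis and the charges are IAO charges, at B3LYP-D3(BJ)/def2-SVP. The two forming bonds have a C9-C6 bond order of 0.36 at the transition state and a C5-C4 bond order of 0.32. The bond drawn single in the reactant's conjugated chain has a C1-C2 bond order of 1.37. The three bonds drawn double in the reactant stand at a C9-C1 bond order of 1.52, a C2-C5 bond order of 1.50 and a C6-C4 bond order of 1.50. In terms of progress, C9-C6 has covered 36% of the way to its product bond order, and C5-C4 has covered 33% of the way to its product bond order. At the transition state, C9-C6 and C5-C4 are about equally far along. Along the path the bonds change in one stage. The two forming bonds have made 34% of their change in bond order on average at the transition state. The blind forecast that the transition state would be central does not hold: the transition state is early.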